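Let us put on the board what the forecaster could see: the drawn cage `N1[C@H:9]2[C@@H:3]1[C@H:2]1N[C@@H:6]21`, the drawn ring `N1[CH:9]=[CH:6]N[CH:2]=[CH:3]1`, and the list of bonds that change. What it could not see is any energy, any length, any bond order from the calculation.

We read the drawing ourselves. C9, C3, C2 and C6 make a four-membered carbon ring. C9 and C3 share one bridging nitrogen, C2 and C6 share the other, so each of these pairs closes a three-membered ring. In this step C9-C3 breaks and C2-C6 breaks. The two nitrogen bridges stay, so the product is a six-membered ring. In the drawn product C9-C6 rises to a double bond, and C3-C2 rises to a double bond as well.

Now the forecast. The forecaster reasoned that opening three small rings at once should make the step very exothermic. It reasoned that so exothermic a step should have an early transition state, with the breaking bonds expected to be stretched only moderately. The forecaster argued that a twofold symmetry relates the two breaking bonds, so both should have the same length at the saddle point. The forecaster thought that the nitrogen lone pairs could begin to delocalize into the growing alkenes while the three-membered rings open. It expected that help to keep the barrier well below that of a plain cyclobutane cleavage.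

We turn to the geometry of the calculation. The path starts with a C9-C3 distance of 1.49 Å at the reactant end of the path and a C2-C6 distance of 1.49 Å. At the saddle point the calculation gives lengths of 1.89 Å for C9-C3 and 1.89 Å for C2-C6 at the transition state. How far have the bonds changed there? A word on the bookkeeping: the charges are IAO charges and the bond orders are of Wiberg's kind, in the IAO basis, at B3LYP-D3(BJ)/def2-SVP. With that in hand, the calculation gives C9-C3 with a bond order of 0.29 at the transition state and C2-C6 with a bond order of 0.29. For the pair, on average the two breaking bonds stand at 70% of their change in bond order. As for the course of the path, along the path the bonds change in one stage.

Now we need an energy, and its convention goes on the board: unless something else is named, an energy here is an electronic energy at ωB97M-V/def2-TZVP on geometries from B3LYP-D3(BJ)/def2-SVP in the gas phase, and a barrier is counted from the minimum at the reactant end of the path. For the climb the calculation gives a 50.0 kcal/mol barrier in electronic energy above the minimum at the reactant end of the path at ωB97M-V/def2-TZVP//B3LYP-D3(BJ)/def2-SVP in the gas phase. For the whole step it gives a reaction energy of -56.8 kcal/mol in electronic energy between the minima at the two ends of the path at ωB97M-V/def2-TZVP//B3LYP-D3(BJ)/def2-SVP in the gas phase.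

We go through the items one by one. On the length of one breaking bond: the blind forecast of 1.95 Å for C9-C3 at the transition state came out 0.06 Å too long, which counts as a hit. On its partner: the forecast of 1.95 Å for C2-C6 came out 0.06 Å too long, which counts as a hit. On the position of the saddle point: the blind forecast that the transition state would be early does not hold: the transition state is late. On the barrier: the blind forecast of 27.0 kcal/mol for the barrier in electronic energy above the minimum at the reactant end of the path at ωB97M-V/def2-TZVP//B3LYP-D3(BJ)/def2-SVP in the gas phase came out 23.0 kcal/mol too low.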